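In the nitrone `[CH2:8]=[N+:6]([O-:7])C1CC1`, C8 is a methylene end on N6, N6 carries a cyclopropyl ring and the formal positive charge, and O7 carries the formal negative charge. In the partner `[CH2:5]=[CH:1]C=O`, C1 bears the formyl group and C5 is a methylene end. The step as drawn is `C1CC1[N+:6](=[CH2:8])[O-:7].O=C[CH:1]=[CH2:5]>>O=C[C@@H:1]1[CH2:8][N:6](C2CC2)[O:7][CH2:5]1`. As drawn, from left to right, this step is a 1,3-dipolar cycloaddition of a nitrone to an alkene. C8 meets C1 and O7 meets C5, so the new bonds are C8-C1 and O7-C5. C8-N6 and C1-C5 each drop to a single bond, and a ring of five atoms closes. The transition state on this path is endo, with the formyl group s-trans to the C1-C5 double bond.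

The forecaster reasoned that the nitrone would be a reactive dipole. The forecaster assumed the cyclopropyl group would be too remote from the forming bonds to count. The forecaster judged the barrier from the pairing of an electron-rich dipole with an activated alkene. The forecaster reasoned that the reaction would trade two pi bonds for two sigma bonds, and it expected a strongly exothermic step.

The next question is how high the saddle point lies. Unless the sentence names something else, read every energy as electronic energy at ωB97M-V/def2-TZVP on geometries from B3LYP-D3(BJ)/def2-SVP in the gas phase and every barrier as measured from the separated molecules. The calculation gives a barrier of 8.6 kcal/mol at ωB97M-V/def2-TZVP//B3LYP-D3(BJ)/def2-SVP in the gas phase, in electronic energy, above the separated molecules. The blind forecast of 12.0 kcal/mol for the barrier in electronic energy above the separated molecules at ωB97M-V/def2-TZVP//B3LYP-D3(BJ)/def2-SVP in the gas phase lies 3.4 kcal/mol over the calculated value.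

That number depends on the starting point of the count. The two partners also form a complex at the reactant end of the path, and from that minimum the same saddle point has a barrier of 14.2 kcal/mol at ωB97M-V/def2-TZVP//B3LYP-D3(BJ)/def2-SVP in the gas phase, in electronic energy, above the complex of the two partners. The gap between the two zeros can be read at the level of the geometries. Counted from the complex of the two partners the barrier in electronic energy at B3LYP-D3(BJ)/def2-SVP in the gas phase is 7.3 kcal/mol higher than counted from the separated molecules. Keep basis-set superposition in mind: with a double-zeta basis, partners that sit close use each other's basis functions, so the complex and the saddle point both come out a few kcal/mol too low relative to the separated molecules.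

Next the structures stay fixed and the energy method is exchanged. One set of structures, the saddle point and the minima on both sides as optimised at B3LYP-D3(BJ)/def2-SVP, gives a barrier in electronic energy above the separated molecules in the gas phase of 4.4 kcal/mol at B3LYP-D3(BJ)/def2-SVP, 8.5 kcal/mol at B3LYP-D3(BJ)/def2-TZVP, 7.1 kcal/mol at M06-2X/6-311+G(d,p), 4.7 kcal/mol at M06-2X/6-31G(d) and 8.6 kcal/mol at ωB97M-V/def2-TZVP. Set against the level of the geometries, in electronic energy in the gas phase, the change from B3LYP-D3(BJ)/def2-SVP to B3LYP-D3(BJ)/def2-TZVP//B3LYP-D3(BJ)/def2-SVP raises the barrier, counted from the separated molecules, by 4.1 kcal/mol. In the same comparison, in electronic energy in the gas phase, the change from B3LYP-D3(BJ)/def2-SVP to M06-2X/6-311+G(d,p)//B3LYP-D3(BJ)/def2-SVP raises the barrier, counted from the separated molecules, by 2.7 kcal/mol. Finally, in electronic energy in the gas phase, the change from B3LYP-D3(BJ)/def2-SVP to M06-2X/6-31G(d)//B3LYP-D3(BJ)/def2-SVP moves the barrier, counted from the separated molecules, by 0.3 kcal/mol: the two values count as about the same.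

The step leads to the product `O=C[C@H]1CON(C2CC2)C1`. The path has a -22.8 kcal/mol reaction energy at ωB97M-V/def2-TZVP//B3LYP-D3(BJ)/def2-SVP in the gas phase, in electronic energy, between the minima at the two ends of the path. The same path carries a -17.1 kcal/mol reaction energy at B3LYP-D3(BJ)/def2-SVP in the gas phase, in electronic energy, between the minima at the two ends of the path. The two sides show a -31.7 kcal/mol reaction energy at ωB97M-V/def2-TZVP//B3LYP-D3(BJ)/def2-SVP in the gas phase, in electronic energy, between the separate, relaxed molecules of the two sides. The blind forecast of -38.0 kcal/mol for the reaction energy in electronic energy between the separate, relaxed molecules of the two sides at ωB97M-V/def2-TZVP//B3LYP-D3(BJ)/def2-SVP in the gas phase lies 6.3 kcal/mol under the calculated value.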